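Let us put the step on the board and read it slowly: `C/[CH:4]=[N+:6](/C)[O-:3].COC(=O)C[C:1](C)=[CH2:9]>>COC(=O)C[C@@:1]1(C)[C@@H:4](C)[N:6](C)[O:3][CH2:9]1`.

On the left molecule, C4 carries a methyl group and one hydrogen and is double-bonded to N6. N6 carries a second methyl group and O3, with the formal plus charge on N6 and the formal minus charge on O3. In the other molecule, C1 carries a methyl group and a methylene link that leads to the ester group, and C9 is a methylene end with two hydrogens. On the right we see a ring of five atoms: C1, C4, N6, O3 and C9. Two bonds form. C4-C1 joins two carbons that each carry a methyl group, and O3-C9 joins the oxygen to the methylene end. C4-N6 drops to a single bond, and C1-C9 drops to a single bond.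

As drawn, from left to right, this step is a 1,3-dipolar cycloaddition of a nitrone to an alkene.

At the saddle point the reacting atoms form a ring of five atoms, and the shape is endo, with methyl as the reference group. We have that saddle point and the minima on both sides optimised at B3LYP-D3(BJ)/def2-SVP. Every other level we discuss is a single point on those geometries.

Now we can put our questions on the board. How high is the barrier of this step at each level? How far does the number differ from one level to the next? And what does each level give for the reaction energy? We need a convention before we write down any energy. Unless something else is named, barriers are counted from the separated molecules and given in electronic energy, in the gas phase, at B3LYP-D3(BJ)/def2-SVP.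

We take the shifts before the barriers, and we start with the dispersion term: at B3LYP-D3(BJ)/def2-SVP, in electronic energy, the D3(BJ) dispersion term lowers the barrier, counted from the separated molecules, by 10.3 kcal/mol. Then the basis set: in electronic energy in the gas phase, the change from B3LYP-D3(BJ)/def2-SVP to B3LYP-D3(BJ)/def2-TZVP//B3LYP-D3(BJ)/def2-SVP raises the barrier, counted from the separated molecules, by 6.2 kcal/mol. Finally, a different functional and a different basis set: in electronic energy in the gas phase, the change from B3LYP-D3(BJ)/def2-SVP to M06-2X/6-311+G(d,p)//B3LYP-D3(BJ)/def2-SVP raises the barrier, counted from the separated molecules, by 4.7 kcal/mol.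

With the shifts on the board, we turn to the barriers themselves, in the same order. On the geometries optimised at B3LYP-D3(BJ)/def2-SVP, the saddle point's and those of the minima on both sides, the barrier in electronic energy above the separated molecules in the gas phase comes to 14.5 kcal/mol at B3LYP-D3(BJ)/def2-SVP, 24.8 kcal/mol at B3LYP/def2-SVP, 20.7 kcal/mol at B3LYP-D3(BJ)/def2-TZVP and 19.2 kcal/mol at M06-2X/6-311+G(d,p).

Now the reaction energies, again in the same order. For the two sides of our drawing, the calculation starts with a reaction energy of -26.8 kcal/mol in electronic energy between the separate, relaxed molecules of the two sides at B3LYP-D3(BJ)/def2-SVP in the gas phase. Beside it we write a reaction energy of -17.9 kcal/mol in electronic energy between the separate, relaxed molecules of the two sides at B3LYP/def2-SVP//B3LYP-D3(BJ)/def2-SVP in the gas phase. The third entry on the board is a reaction energy of -18.6 kcal/mol in electronic energy between the separate, relaxed molecules of the two sides at B3LYP-D3(BJ)/def2-TZVP//B3LYP-D3(BJ)/def2-SVP in the gas phase. The column closes with a reaction energy of -31.1 kcal/mol in electronic energy between the separate, relaxed molecules of the two sides at M06-2X/6-311+G(d,p)//B3LYP-D3(BJ)/def2-SVP in the gas phase.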